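The bonds at stake stand in `COC(=O)[C:8](C#N)=[N+:1]=[N-:6].C[C:9](C)=[N:5]CC#N>>COC(=O)[C@@:8]1(C#N)[N:1]=[N:6][N:5](CC#N)[C:9]1(C)C`: C8-C9 forms, N6-N5 forms, and neither exists in the starting molecules. No bond is drawn as breaking outright, while C8-N1 and C9-N5 each drop to a single bond. A ring of five atoms closes. The step drawn here, read from left to right, is a 1,3-dipolar cycloaddition of a diazo compound to an imine. Partner A is `COC(=O)[C:8](C#N)=[N+:1]=[N-:6]`, which bears N1, N6 and C8, and partner B is `C[C:9](C)=[N:5]CC#N`, which bears N5 and C9. C8 carries the ester group and the cyano group, C9 carries two methyl groups, and N5 carries a methylene group that bears another cyano group.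

What has to be known? Do the new bonds arise in one passage, or does an intermediate lie between them? If there is one passage, has one bond come further than the other at its saddle point? In the calculation, the path has a single stage, and along the path C8-C9 and N6-N5 change together. The saddle point has a single imaginary frequency of 430i cm-1.

How long are the new bonds there? The optimised structure has 2.14 Å for C8-C9 and 1.90 Å for N6-N5 at the transition state. At the other end stand C8-C9 measuring 1.58 Å at the product end of the path and N6-N5 measuring 1.35 Å. These are different pairs of atoms, so how far has each really come? By bond order is meant the Wiberg bond order in the IAO basis, by charge the IAO charge, at B3LYP-D3(BJ)/def2-SVP. C8-C9 stands at 44% of its change in bond order at the transition state, and N6-N5 stands at 44% of its change in bond order. C8-C9 and N6-N5 are about equally far along at the transition state, with a synchronicity of 0.99 at the transition state. And the two bonds that give up order? The saddle point has C8-N1 with a bond order of 1.03 at the transition state and C9-N5 with a bond order of 1.37. Where does this structure lie between the two ends? The saddle point is central.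

How high is the barrier, and how much hangs on the functional? The level is ωB97M-V/def2-TZVP//B3LYP-D3(BJ)/def2-SVP in the gas phase, the energies are given in electronic energy and a barrier is counted from the separated molecules, unless something else is named. On the geometries optimised at B3LYP-D3(BJ)/def2-SVP, the saddle point's and those of the minima on both sides, the barrier in electronic energy above the separated molecules in the gas phase comes to 21.7 kcal/mol at B3LYP-D3(BJ)/def2-SVP, 31.9 kcal/mol at B3LYP/6-31G(d), 29.3 kcal/mol at M06-2X/def2-TZVP, 30.3 kcal/mol at ωB97X-D/def2-TZVP and 27.0 kcal/mol at ωB97M-V/def2-TZVP.

What does it cost to bend each partner into shape? The electronic distortion energy of partner A at B3LYP-D3(BJ)/def2-SVP in the gas phase, 35.8 kcal/mol, is larger than that of partner B, 12.7 kcal/mol. Against that stands an electronic interaction energy of -26.8 kcal/mol between the two distorted partners at the transition state at B3LYP-D3(BJ)/def2-SVP in the gas phase. Which partner offers the electrons, going by the orbitals? The gap from the HOMO of partner B to the LUMO of partner A at B3LYP-D3(BJ)/def2-SVP, 4.2 eV, is smaller than the gap from the HOMO of partner A to the LUMO of partner B at B3LYP-D3(BJ)/def2-SVP, 6.8 eV.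

Where does the step end? The two sides lie apart by a -13.7 kcal/mol reaction energy at ωB97M-V/def2-TZVP//B3LYP-D3(BJ)/def2-SVP in the gas phase, in electronic energy, between the separate, relaxed molecules of the two sides.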